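The drawing puts three partners side by side: `CC1=CC(=O)[C@@H]2C[C@@]1(O[C@@H]1O[C@H](CO)[C@@H](O)[C@H](O)[C@H]1O)[C@@]2(C)C[OH:3].CN(C)c1cc[n+:4]([C:6](C)=O)cc1.C[C:8](=[O:10])[O-:5]>>CC1=CC(=O)[C@@H]2C[C@@]1(O[C@@H]1O[C@H](CO)[C@@H](O)[C@H](O)[C@H]1O)[C@@]2(C)C[O:3][C:6](C)=O.C[C:8](=[O:10])[OH:5].CN(C)c1cc[n:4]cc1`. O3 is a hydroxyl oxygen on a methylene group, and that methylene hangs on a ring carbon that also bears a methyl group. C6 is the carbonyl carbon of an acetyl group. It is bonded to N4, the ring nitrogen of the pyridinium, which carries the formal positive charge. A dimethylamino group sits on the same ring, opposite N4. The acetate has its formal negative charge on O5, which shares C8 with O10. Across the arrow, O3-C6 forms, H3-O5 forms, C6-N4 breaks and O3-H3 breaks. What happens here is an acyl transfer from an acyl pyridinium ion to an alcohol, with a carboxylate taking the proton.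

The forecaster had the drawings, the bonds that change, the method and the questions, but no number. The forecaster pictured the reactants in the gas phase as a tightly bound ion pair, with acetate close to the acyl pyridinium. The forecaster reasoned that part of this electrostatic hold would be given up as the charges cancel. The forecaster judged that the acetate would strongly activate the hydroxyl and that the acyl pyridinium would be a very reactive electrophile. The forecaster thought the aminopyridine should be a good leaving group once C6 gains alkoxide character. It reasoned that the amino group should strengthen the bond from N4 to C6 somewhat. The forecaster argued from these points to a figure for the barrier.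

For the transition state, the forecaster expected the proton to sit largely on acetate, which would leave O3 like an alkoxide firmly bonded to C6. It reasoned that C6 should pyramidalise and that N4 should begin to leave, stretching C6-N4. The forecaster pictured a compact transition state around a fairly tetrahedral carbon, with both partial bonds significant.

Now to the calculation, which places 1.89 Å for O3-C6 and 1.40 Å for H3-O5 and 1.56 Å for C6-N4 and 1.08 Å for O3-H3 in the transition structure. For the bond to the incoming oxygen, the forecast of 1.75 Å for O3-C6 ended up 0.14 Å too short. The forecast of 1.90 Å for C6-N4 lay 0.34 Å too long. The bonds that break appear in the reactants as C6-N4 at 1.47 Å at the path's start and O3-H3 at 1.00 Å at the path's reactant end. The new bonds appear as O3-C6 at 1.36 Å in the path's last minimum and H3-O5 at 0.98 Å at the path's end.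

Bond orders come next, and Wiberg bond orders are those of GFN2-xTB. The new bonds show an O3-C6 bond order of 0.36 at the transition state and an H3-O5 bond order of 0.25. The bonds that break show a C6-N4 bond order of 0.78 and an O3-H3 bond order of 0.58. The forecast that the proton would sit largely on acetate did not hold, as H3 is still mainly on O3 at the transition state. And the acetate? Its carbon C8 has a C8-O5 bond order of 1.32 and a C8-O10 bond order of 1.64.

How high is the climb? A neural network potential named OrbMol v2 provided the geometries and energies. The potential was fitted to ωB97M-V/def2-TZVPD. A small network taught on like steps at the potential's target DFT level adjusted the electronic energies and left the geometries unchanged. The measure is gas-phase electronic energy, from the reactant-side minimum; in that minimum the molecules lie together as one complex. The structures above carry an activation barrier of 16.1 kcal/mol. The blind forecast of 12.0 kcal/mol for the barrier came out 4.1 kcal/mol too low. For the step as a whole, the calculation yields a -15.4 kcal/mol reaction energy between the minima at either end, the products lying together as one complex. The barrier is counted from a single arrangement and conformer of the partners, and a lower one is not ruled out. Zero-point energy is missing from the electronic energies, while a hydrogen moves in this step. A hydrogen bond that is not drawn joins H3 to O10 at the start. The drawing leaves out a hydrogen bond from a hydroxyl hydrogen of the substrate that stays on its atom to O3, present at the start. The path ends with the pyridine off the carbon, and a shallow adduct in between cannot be ruled out at the reference level.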